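`[CH:8]#[N+:4][CH2-:9].C[CH:7]=[O:5]`

Study notes, reacting atoms. C8 carries a single hydrogen and is triple-bonded to N4, which bears the formal plus charge; C9 is a methylene end with the formal minus charge. On the other molecule, C7 holds a methyl group and a hydrogen and is double-bonded to the carbonyl oxygen O5. The reaction as drawn: `[CH:8]#[N+:4][CH2-:9].C[CH:7]=[O:5]>>C[C@H:7]1[CH:8]=[N:4][CH2:9][O:5]1`. The step drawn here, read from left to right, is a 1,3-dipolar cycloaddition of a nitrile ylide to a carbonyl group. The left side is the nitrile ylide and acetaldehyde, two separate molecules; the right side is one neutral molecule, a five-membered ring with one nitrogen and one oxygen in it. Two bonds form: C8-C7 and C9-O5. No bond breaks outright as drawn. C7-O5 drops to a single bond, and the triple bond of the ylide is drawn double in the product. C7 ends up with four different partners, namely the methyl group, hydrogen, C8 and O5, and the product is drawn with one defined configuration there. All energies are electronic energies in the gas phase; one set of geometries, optimised at B3LYP-D3(BJ)/def2-SVP, serves both levels; by reaction energy is meant the difference between the separate, relaxed molecules of the two sides. The reaction energy of this step is -59.7 kcal/mol at M06-2X/def2-TZVP, -60.6 kcal/mol at ωB97M-V/def2-TZVP, a shift of -0.9 kcal/mol. Over 51 counted steps of this class, the same change of level shifts the reaction energy by -1.4 kcal/mol in the median, by -1.8 kcal/mol to -1.0 kcal/mol in eight of ten; this step, one of those counted, lies over that span. For a further step in this class, take 1.4 kcal/mol off the value at M06-2X/def2-TZVP, and the result estimates that step's reaction energy at ωB97M-V/def2-TZVP; 0.4 kcal/mol is the margin (how far that span reaches from its median); that margin is on the change of level alone. This step by the rule: -59.7 kcal/mol less 1.4 kcal/mol comes to -61.1 kcal/mol, against -60.6 kcal/mol at ωB97M-V/def2-TZVP, 0.5 kcal/mol away, outside the margin.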